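Bonds to track in `CC(=O)[N-:2][N+:6](C)=[CH2:5].c1cc([C:7]#[CH:8])co1>>CC(=O)[N:2]1[N:6](C)[CH2:5][C:7](c2ccoc2)=[CH:8]1`: C5-C7 and N2-C8 to make, C5-N6 and C7-C8 to lose order. The step drawn here, read from left to right, is a 1,3-dipolar cycloaddition of an azomethine imine to an alkyne.

Left side, the open-chain molecule: `[CH2:5]=[N+:6](C)[N-:2]C(C)=O`. N2 has the formal negative charge and carries an acetyl group. N6 has the formal positive charge, carries a methyl group and is double-bonded to C5, a methylene end. The other molecule, `[CH:8]#[C:7]c1ccoc1`, is a furan with an ethynyl group on a ring carbon that is not bonded to the ring oxygen. C7 is the alkyne carbon attached to the furan, and C8 is the terminal alkyne carbon, with its one hydrogen.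

Right side: `CC(=O)[N:2]1[CH:8]=[C:7](c2ccoc2)[CH2:5][N:6]1C`, built on a five-membered ring with two bonded nitrogens. Going round from N2, the ring runs through N6, C5, C7 and C8 and back to N2. C5-C7 forms, joining the methylene end to the furan-bearing carbon. N2-C8 forms, joining the acetyl-bearing nitrogen to the hydrogen-bearing carbon. C5-N6 drops to a single bond. C7-C8 goes from triple to double, and that double bond now lies in the new ring. Both formal charges are gone.

Reaction energies are differences between the separate, relaxed molecules of the two sides; all energies are electronic energies in the gas phase; the two levels differ in how the energy is computed, not in the structures: the geometries are those of B3LYP-D3(BJ)/def2-SVP. The reaction energy of this step is -66.1 kcal/mol at B3LYP-D3(BJ)/def2-SVP, -58.1 kcal/mol at B3LYP-D3(BJ)/def2-TZVP: the reaction energy shifts by +8.0 kcal/mol. Among the 448 steps counted for this class, the median shift is +9.2 kcal/mol, with eight of ten between +8.2 kcal/mol and +10.2 kcal/mol; this step is among those counted and lies under that span. As to a further step of the class, its reaction energy at B3LYP-D3(BJ)/def2-SVP plus 9.2 kcal/mol stands for the one at B3LYP-D3(BJ)/def2-TZVP, with a margin of 1.0 kcal/mol, as far as that span reaches from the median; the margin tells how well the one level can stand in for the other in this class, not how accurate either is. For this step the rule yields -66.1 kcal/mol plus 9.2 kcal/mol, that is -56.9 kcal/mol, where B3LYP-D3(BJ)/def2-TZVP gives -58.1 kcal/mol, 1.2 kcal/mol away, outside the margin; without the median shift the two values lie 8.0 kcal/mol apart.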